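The structures of `F[C:9]([CH:4]=[CH2:5])=[CH2:6].Fc1cccc(C[CH:1]=[O:3])c1>>Fc1cccc(C[C@@H:1]2[CH2:6][C:9](F)=[CH:4][CH2:5][O:3]2)c1` place one fluorine on the reacting framework itself: it sits on C9, an inner carbon of the diene, which is bonded to the methylene end C6 and to C4. C4 carries a hydrogen and is bonded to the other methylene end, C5. In the second molecule, the carbonyl carbon C1 carries a hydrogen and a methylene group, and that methylene group links it to a benzene ring bearing the second fluorine. O3 is the carbonyl oxygen. The new bonds C6-C1 and C5-O3 form, and a six-membered ring closes through O3. C9-C4 rises to a double bond, while C6-C9, C4-C5 and C1-O3 each drop to a single bond.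

The step drawn here, read from left to right, is a hetero-Diels-Alder reaction of a diene with a heterodienophile.

From these structures the forecaster reasoned that both partners were only weakly activated. It argued that the aldehyde carried no electron-withdrawing group. It reasoned that the fluorine would make the diene a somewhat poorer electron donor toward the carbonyl carbon. The barrier should therefore lie somewhat above that of the parent diene with the parent aldehyde. For the overall energy, the forecaster reasoned that one carbon-carbon pi bond and one carbon-oxygen pi bond would be traded for two sigma bonds. It expected a clearly downhill step, with a strong carbon-oxygen single bond formed in a six-membered ring. It argued that the lost diene conjugation and a move of fluorine onto a vinylic position should temper that gain, but it was mistaken about the move: the fluorine on C9 is already vinylic in the diene.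

How high is the saddle point? The level is ωB97M-V/def2-TZVP//B3LYP-D3(BJ)/def2-SVP in the gas phase, the energies are given in electronic energy and a barrier is counted from the separated molecules, unless something else is named. The calculation finds a 23.2 kcal/mol barrier at ωB97M-V/def2-TZVP//B3LYP-D3(BJ)/def2-SVP in the gas phase, in electronic energy, above the separated molecules. The blind forecast of 27.0 kcal/mol for the barrier in electronic energy above the separated molecules at ωB97M-V/def2-TZVP//B3LYP-D3(BJ)/def2-SVP in the gas phase proved 3.8 kcal/mol too high.

For the same saddle point the climb also comes out as a 26.9 kcal/mol barrier at ωB97M-V/def2-TZVP//B3LYP-D3(BJ)/def2-SVP in the gas phase, in electronic energy, above the complex of the two partners. Counted from the complex of the two partners the barrier in electronic energy at B3LYP-D3(BJ)/def2-SVP in the gas phase is 6.3 kcal/mol higher than counted from the separated molecules. Keep basis-set superposition in mind: with a double-zeta basis, partners that sit close use each other's basis functions, so the complex and the saddle point both come out a few kcal/mol too low relative to the separated molecules.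

The method applied to the fixed structures is the next thing to vary. Keeping the structures of the saddle point and of the minima on both sides as B3LYP-D3(BJ)/def2-SVP gave them, the barrier in electronic energy above the separated molecules in the gas phase is 17.2 kcal/mol at B3LYP-D3(BJ)/def2-SVP, 21.6 kcal/mol at B3LYP-D3(BJ)/def2-TZVP, 20.2 kcal/mol at ωB97X-D/def2-SVP and 23.2 kcal/mol at ωB97M-V/def2-TZVP. Going from B3LYP-D3(BJ)/def2-SVP to B3LYP-D3(BJ)/def2-TZVP//B3LYP-D3(BJ)/def2-SVP, in electronic energy in the gas phase, raises the barrier, counted from the separated molecules, by 4.4 kcal/mol. Likewise, going from B3LYP-D3(BJ)/def2-SVP to ωB97X-D/def2-SVP//B3LYP-D3(BJ)/def2-SVP, in electronic energy in the gas phase, raises the barrier, counted from the separated molecules, by 3.0 kcal/mol.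

The last question is where the step leads. The path ends with a reaction energy of -22.3 kcal/mol at B3LYP-D3(BJ)/def2-SVP in the gas phase, in electronic energy, between the minima at the two ends of the path. The same path carries a reaction energy of -24.9 kcal/mol at ωB97M-V/def2-TZVP//B3LYP-D3(BJ)/def2-SVP in the gas phase, in electronic energy, between the minima at the two ends of the path. The separated molecules yield a reaction energy of -28.6 kcal/mol at ωB97M-V/def2-TZVP//B3LYP-D3(BJ)/def2-SVP in the gas phase, in electronic energy, between the separate, relaxed molecules of the two sides. The blind forecast of -24.0 kcal/mol for the reaction energy in electronic energy between the separate, relaxed molecules of the two sides at ωB97M-V/def2-TZVP//B3LYP-D3(BJ)/def2-SVP in the gas phase proved 4.6 kcal/mol too high.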